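`C=[N:4][CH:2](N)/[C:9](N)=[N:8]\C`

The ring of atoms in which the bonds change has four members at the saddle point, running C2, N4, C9, N8, and these are my notes on the step `C=[N:4][CH:2](N)/[C:9](N)=[N:8]\C>>C=[N:4][C:9]1(N)[N:8](C)[CH:2]1N`. What changes in this step is this: two carbon-nitrogen bonds form, a carbon-nitrogen bond breaks and a carbon-nitrogen double bond becomes a single bond; the class of this step holds steps that start from one molecule, taken from a public data set and computed anew, that share one pattern of such changes with it. Membership goes by the changing bonds and by which of them share an atom, not by what else the molecule bears; the largest member has 10 non-hydrogen atoms. Now the drawing, atom by atom, so I can rebuild it later. The reactant `C=[N:4][CH:2](N)/[C:9](N)=[N:8]\C` is an open chain with no ring anywhere. At one end, a methylene carbon is double-bonded to N4, and N4 is singly bonded to C2. C2 carries one hydrogen and an amino group, and it is joined to C9. C9 carries its own amino group and is double-bonded to N8, which carries a methyl group. Across the step, C2-N4 breaks and C9-N4 forms, which moves N4, still with its methylene end, from C2 onto C9. C2-N8 forms, and C9-N8 drops to a single bond. The product `C=[N:4][C:9]1(N)[CH:2](N)[N:8]1C` has a new three-membered ring made of C2, C9 and N8. C9 now bears N4 and its amino group beside its two ring bonds, N8 bears the methyl group beside its two, and C2 bears its hydrogen and amino group beside its two. Measured from the minimum at the reactant end of the path, the two barriers share one level, B3LYP-D3(BJ)/def2-SVP in the gas phase, which also gave geometries and harmonic frequencies; in this class one molecule passes through the saddle point. The zero-point energy is the vibrational energy left at absolute zero; the saddle point's share less the starting point's is added to the electronic barrier. -3.1 kcal/mol: that is the correction of this step, whose barrier is 68.6 kcal/mol in electronic energy and 65.5 kcal/mol with zero-point energy. In the 97 steps counted for this class the median correction is -1.9 kcal/mol, four in five from -3.4 kcal/mol to -1.0 kcal/mol; this step's correction lies inside that range. Taking 1.9 kcal/mol off the electronic barrier of each of these steps gave the one with zero-point energy to within 1.5 kcal/mol in at least four cases in five: the margin to keep. What the median correction gives here, 66.7 kcal/mol, misses the computed 65.5 kcal/mol by 1.2 kcal/mol: inside the margin.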